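The question: which bonds change in the step `C[C:5](=[S:7])[O:3][c:1]1ccc(Oc2ccccc2)cc1>>C[C:5]([S:7][c:1]1ccc(Oc2ccccc2)cc1)=[O:3]`, what does its transition state look like, and how high does that transition state lie?

C1 is a carbon of a benzene ring, and a phenoxy group stands para to it on that ring. On the reactant side C1 is bonded to O3, and O3 is bonded to C5. C5 carries a methyl group and is doubly bonded to S7.

As drawn, from left to right, this step is a 1,3 shift of an aryl group from oxygen to sulfur in O-aryl thiono compounds.

C1-S7 forms and C1-O3 breaks. In the drawn product, O3-C5 rises to a double bond and C5-S7 drops to a single bond. How long are the two bonds on C1 at the saddle point, how far has each come, and where does the saddle point lie between the two ends?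

The optimised structure has C1-S7 at 2.30 Å and C1-O3 at 1.87 Å at the transition state. For comparison, the drawn bonds have C1-O3 measuring 1.39 Å at the reactant end of the path and C1-S7 measuring 1.78 Å at the product end of the path.

The charges are IAO charges and the bond orders are of Wiberg's kind, in the IAO basis, at B3LYP-D3(BJ)/def2-SVP. The two bonds on C1 show a C1-S7 bond order of 0.54 at the transition state and a C1-O3 bond order of 0.43, while the pair around C5 shows an O3-C5 bond order of 1.49 and a C5-S7 bond order of 1.38. C1-S7 stands at 52% of its change in bond order, and C1-O3 stands at 55% of its change in bond order. At the transition state, C1-O3 and C1-S7 are about equally far along, and the saddle point is central. Along the path the bonds change in one stage.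

What moves in the reaction coordinate? The saddle point has a single imaginary frequency of 580i cm-1, and of the stretching of the two forming and breaking bonds in the imaginary mode, C1-O3 makes up 73%.

Does charge shift on the two heteroatoms? The calculation places -0.28 e on O3 at the reactant end of the path and -0.35 e on O3 at the transition state. For sulfur it places -0.14 e on S7 at the reactant end of the path and -0.04 e on S7 at the transition state.

How high is the saddle point, and where does the step end? Energies are given in free energy (low modes after Grimme, 1 atm) at ωB97M-V/def2-TZVP//B3LYP-D3(BJ)/def2-SVP in the gas phase and a barrier is counted from the minimum at the reactant end of the path, unless something else is named. The calculation puts the step at a 43.0 kcal/mol barrier above the minimum at the reactant end of the path, in free energy (low modes after Grimme, 1 atm) at ωB97M-V/def2-TZVP//B3LYP-D3(BJ)/def2-SVP in the gas phase. Its end lies at a reaction energy of -13.5 kcal/mol between the minima at the two ends of the path, in free energy (low modes after Grimme, 1 atm) at ωB97M-V/def2-TZVP//B3LYP-D3(BJ)/def2-SVP in the gas phase.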